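The bonds to make and break are read off `c1(c2c([n:5]cn1)c(cn2-c1ccc(cc1)Br)[C@@H]1O[C@@H]([C@@H](O)[C@H]1O)CO)N.[Br:9][CH2:8]C=C>>c12c([C@@H]3O[C@H](CO)[C@H]([C@H]3O)O)cn(c2c(N)nc[n+:5]1[CH2:8]C=C)-c1ccc(cc1)Br.[Br-:9]`: N5-C8 forms and C8-Br9 breaks. The step is an SN2 attack on an alkyl halide by a pyridine-type nitrogen.

The substrate carries a fused pair of rings, one of six atoms and one of five. N5 lies in the ring that bears the amino group, and in the reactant it has no substituent. C8 is the methylene carbon of the allyl bromide, bonded there to Br9. In the product N5 carries a formal positive charge and Br9 stands alone as bromide, while the carbon-carbon double bond of the allyl group is drawn unchanged.

One saddle point lies between these two sides. How high is it? And does the answer change with the kind of energy, or with the place from which the count is made?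

One convention comes in here: gas-phase electronic energy is meant, measured from the separated molecules, save where noted. The neural network potential OrbMol v2 provided structures and energies. In that convention the step has a barrier that comes to 24.5 kcal/mol in electronic energy above the separate molecules. The path started from a single starting conformer.

What happens to this number when electronic energy gives way to free energy? The treatment of low modes after Grimme gives each vibration an entropy between that of a harmonic oscillator and that of a free rotor, closer to the rotor the softer the vibration, while zero-point energy and enthalpy stay harmonic. The barrier measured from the separated molecules grows by 13.8 kcal/mol as free energy (298 K and 1 atm, low modes after Grimme) takes the place of electronic energy. The same saddle point then carries a barrier that comes to 38.3 kcal/mol in free energy above the separate molecules.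

From where is the barrier counted? Two partners offer two places to count from: the molecules apart, and the minimum in which they lie together. Counting from the complex of both partners instead of the separated molecules adds 7.9 kcal/mol to the electronic barrier. The saddle point then carries a barrier that comes to 32.4 kcal/mol in electronic energy above the complex of both partners. Beside it stands a barrier that comes to 32.8 kcal/mol in free energy above the partners' complex. The potential mimics ωB97M-V in def2-TZVPD.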